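I start with what is drawn. The reactant is `Cl[C:4](/[CH:3]=[CH:2]\[CH:1]=[CH2:6])=[CH2:8]`. It is an open chain of six carbons with three double bonds. Chlorine sits on C4. C4 also carries the methylene end C8 and is joined to C3. The other methylene end is C6, attached to C1. C1, C2 and C3 each carry one hydrogen.

The product is `Cl[C:4]1=[CH:3][CH:2]=[CH:1][CH2:6][CH2:8]1`. It is a six-membered ring, and chlorine is still on C4. So I read off the changes. C6-C8 forms and closes the ring. C6-C1 drops to a single bond. C2-C3 drops to a single bond. C4-C8 drops to a single bond. C1-C2 rises to a double bond. C3-C4 rises to a double bond. One new bond, three double bonds moved round. No atom leaves the molecule, and no hydrogen changes its place.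

The saddle point and the minima on both sides were optimised at B3LYP-D3(BJ)/def2-SVP. Every other level is a single point on those geometries.

Now the questions. How high is the barrier at the geometry's own level? What does each of the other levels give for it? How many kcal/mol separate one answer from the next?

I need a convention before any energy: unless something else is named, an energy here is an electronic energy at B3LYP-D3(BJ)/def2-SVP in the gas phase, and a barrier is counted from the reactant at its lowest located minimum.

I take the barriers in one pass: the barrier in electronic energy above the reactant at its lowest located minimum in the gas phase, always with the saddle point and the minima on both sides as optimised at B3LYP-D3(BJ)/def2-SVP, comes to 25.5 kcal/mol at B3LYP-D3(BJ)/def2-SVP, 25.8 kcal/mol at B3LYP/6-31G(d), 27.1 kcal/mol at M06-2X/def2-TZVP, 24.2 kcal/mol at PBE0-D3(BJ)/def2-SVP and 26.9 kcal/mol at ωB97M-V/def2-TZVP.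

Next the shifts against the geometry's own level, one level at a time. I begin with the plain variant of the same functional: in electronic energy in the gas phase, the change from B3LYP-D3(BJ)/def2-SVP to B3LYP/6-31G(d)//B3LYP-D3(BJ)/def2-SVP moves the barrier, counted from the reactant at its lowest located minimum, by 0.3 kcal/mol, which counts as about the same. Then the next level in line: in electronic energy in the gas phase, the change from B3LYP-D3(BJ)/def2-SVP to M06-2X/def2-TZVP//B3LYP-D3(BJ)/def2-SVP raises the barrier, counted from the reactant at its lowest located minimum, by 1.6 kcal/mol. On to the third: in electronic energy in the gas phase, the change from B3LYP-D3(BJ)/def2-SVP to PBE0-D3(BJ)/def2-SVP//B3LYP-D3(BJ)/def2-SVP lowers the barrier, counted from the reactant at its lowest located minimum, by 1.3 kcal/mol. One level remains: in electronic energy in the gas phase, the change from B3LYP-D3(BJ)/def2-SVP to ωB97M-V/def2-TZVP//B3LYP-D3(BJ)/def2-SVP raises the barrier, counted from the reactant at its lowest located minimum, by 1.4 kcal/mol.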